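Which bonds have to be made and which broken in `COC/[CH:8]=[S+:6]/[O-:9].CC(=O)[C:1]#[CH:3]>>COC[C@H:8]1[S:6][O:9][C:1](C(C)=O)=[CH:3]1`? The step drawn here, read from left to right, is a 1,3-dipolar cycloaddition of a sulfine (a thiocarbonyl oxide) to an alkyne.

Two bonds form, C8-C3 and O9-C1. None is broken outright: C8-S6 drops to a single bond, and C3-C1 drops from a triple to a double bond.

What does the sulfine bring to these changes? In `COC/[CH:8]=[S+:6]/[O-:9]`, C8 carries one hydrogen and a methoxymethyl group and is doubly bonded to S6. S6 is also bonded to O9. The drawing places a positive formal charge on S6 and a negative one on O9. The chain of C8, S6 and O9 is the three-atom partner.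

What does the alkyne bring? In `[CH:3]#[C:1]C(C)=O`, C1 and C3 share the triple bond. The alkyne is terminal: C3 carries a hydrogen, and C1 carries an acetyl group. These two carbons are the two-atom partner. The acetyl group and the methoxymethyl group appear in none of the bond changes.

Which end meets which? As drawn, C8 of the sulfine joins the hydrogen-bearing C3, and O9 joins the acetyl-bearing C1.

What shape do the reacting atoms take on the way? At the saddle point they form a ring of five atoms.

What is new in the product? `COC[C@@H:8]1[CH:3]=[C:1](C(C)=O)[O:9][S:6]1` is a five-membered ring of one sulfur, one oxygen and three carbons, with its formal charges gone. Its sulfur and oxygen are neighbours. C8 is now a stereocentre bearing the methoxymethyl group, and the ring keeps one carbon-carbon double bond, with the acetyl group on C1.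

Counted from the separated molecules: electronic energies, gas phase, geometries from B3LYP-D3(BJ)/def2-SVP throughout. At M06-2X/def2-TZVP this step's barrier is 17.2 kcal/mol, at ωB97M-V/def2-TZVP 17.3 kcal/mol: a move by +0.1 kcal/mol. The 511 steps of its class computed alike show -0.5 kcal/mol in the median for that change, eight of ten between -1.1 kcal/mol and +0.2 kcal/mol: this step lies inside that span. The class's median move, -0.5 kcal/mol, is small: what counts on a next step of this class computed alike is the allowance: the barrier at M06-2X/def2-TZVP with the median added came within 0.7 kcal/mol of the barrier at ωB97M-V/def2-TZVP in eight of ten or more of these steps. For this step too the sum came within the allowance: 16.7 kcal/mol, 0.6 kcal/mol from its barrier at ωB97M-V/def2-TZVP.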